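`CO[C:8](=[O:9])[CH-:4][N+:7]#[C:6]c1ccc(F)cc1>>CO[c:8]1[o:9][c:6](-c2ccc(F)cc2)[n:7][cH:4]1`

`COC[C:6]#[N+:7][CH-:4][C:8](OC)=[O:9]>>COC[c:6]1[n:7][cH:4][c:8](OC)[o:9]1`

Each of the two reactions drawn here, read from left to right, is a ring closure of a C-acyl nitrile ylide to an oxazole.

The single change between the two structures stands on C6: the 4-fluorophenyl member carries a benzene ring there, with fluorine on the ring carbon opposite the point of attachment, and the methoxymethyl member carries a methylene carbon bearing a methoxy group. The rest of the drawing is common to both reactions. Each reactant has a triple bond C6-N7, a positive formal charge on N7 and a negative formal charge on C4. C4 bears one hydrogen and a methyl ester group, whose carbonyl carbon is C8 and whose carbonyl oxygen is O9. The one bond that forms is C6-O9, and none breaks as drawn. The atoms O9, C6, N7, C4 and C8 thereby close into a ring. In the drawing, C8-O9 drops to a single bond, C4-C8 rises to a double bond, and C6-N7 stands as a double bond in place of a triple one. The changed group sits directly on C6, an atom that gains a bond. Each product is a neutral oxazole with a five-membered ring, a methoxy group on C8 and a hydrogen on C4.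

A barrier means, for both members, the height above the reactant at its lowest located minimum; the numbers compared are electronic energies in the gas phase; no structure is optimised anew for either level: the geometries are those of B3LYP-D3(BJ)/def2-SVP; at 1.0 kcal/mol or less a gap counts as too close to call.

The barriers at B3LYP-D3(BJ)/def2-SVP are 7.1 kcal/mol for the 4-fluorophenyl member and 9.3 kcal/mol for the methoxymethyl member: the 4-fluorophenyl member has the lower barrier, by 2.2 kcal/mol.

The 4-fluorophenyl member's barrier stands at 8.0 kcal/mol and the methoxymethyl member's at 9.3 kcal/mol at B3LYP-D3(BJ)/def2-TZVP: the two lie 1.3 kcal/mol apart, and the 4-fluorophenyl member has the lower barrier.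

With the change of level the 4-fluorophenyl member's barrier moves by +0.9 kcal/mol and the methoxymethyl member's by 0.0 kcal/mol; the gap between the two, counted as the methoxymethyl member's barrier less the 4-fluorophenyl member's, changes from +2.2 kcal/mol to +1.3 kcal/mol, by 0.9 kcal/mol.

For the 39 pairs counted in this class, which 40 reactions make up, a gap moves by 0.2 kcal/mol in the median where a barrier moves by 0.3 kcal/mol (sizes alone), and by 0.5 kcal/mol or less in eight pairs of ten; among the 22 pairs with a called gap at B3LYP-D3(BJ)/def2-SVP the order is the same at B3LYP-D3(BJ)/def2-TZVP for 21, the other way round for none and too close to call for 1; this pair is among those counted.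

For a further pair of this class, what the gap is at B3LYP-D3(BJ)/def2-SVP serves as the estimate at B3LYP-D3(BJ)/def2-TZVP, and eight of ten stay within 0.5 kcal/mol of that; the barriers themselves move somewhat further: 0.3 kcal/mol in the median against 0.2 kcal/mol, less than twice as far; these numbers are on the change of level alone, not on how true either level is.

This pair's gap moves by 0.9 kcal/mol, beyond the allowance of 0.5 kcal/mol; the 4-fluorophenyl member has the lower barrier at B3LYP-D3(BJ)/def2-SVP and at B3LYP-D3(BJ)/def2-TZVP alike: the order holds.

How often such an estimate holds was counted on some computed cases of the class; for further cases it may hold less often.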